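What does this step do to its two molecules, and how high is its barrier?

Start with the groups at the reacting atoms in the drawing, `[CH:3]#[N+:1][CH2-:2].C[C:5]#[C:9]c1ccc(F)cc1>>C[C:5]1=[C:9](c2ccc(F)cc2)[CH:3]=[N:1][CH2:2]1`: C3 bears a single hydrogen, C2 is a methylene end, C5 bears a methyl group, and C9 bears a fluorophenyl ring with the fluorine para to C9. The step drawn here, read from left to right, is a 1,3-dipolar cycloaddition of a nitrile ylide to an alkyne.

In the ylide `[CH:3]#[N+:1][CH2-:2]`, N1 stands between the two carbon ends, with a carbon-nitrogen triple bond to C3. N1 carries the formal positive charge and C2 the formal negative charge. In the alkyne `C[C:5]#[C:9]c1ccc(F)cc1`, C5 and C9 are joined by a triple bond. Two bonds form: C3-C9 joins the hydrogen-bearing end of the ylide to the aryl-bearing alkyne carbon, and C2-C5 joins the methylene end to the methyl-bearing alkyne carbon. The product `C[C:5]1=[C:9](c2ccc(F)cc2)[CH:3]=[N:1][CH2:2]1` is a five-membered ring holding one nitrogen, with a double bond between C5 and C9, a double bond between C3 and N1, and no formal charges.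

Barriers from the separated molecules, in electronic energy, in the gas phase, on geometries optimised at B3LYP-D3(BJ)/def2-SVP. This step's barrier reads 12.9 kcal/mol at M06-2X/def2-TZVP and 12.2 kcal/mol at ωB97M-V/def2-TZVP, a move by -0.7 kcal/mol. Its class, 143 steps computed alike, has a median of -0.4 kcal/mol for that change, with eight of ten from -0.7 kcal/mol to 0.0 kcal/mol: this step lies at the lower edge of that span. A small median move, -0.4 kcal/mol: the allowance is what to mind; the barrier at ωB97M-V/def2-TZVP of a next step computed alike is estimated by its barrier at M06-2X/def2-TZVP with the class's median added, give or take 0.4 kcal/mol: in the class itself that held for eight of ten or more of the steps. Taken as it is, this step's barrier at M06-2X/def2-TZVP misses the one at ωB97M-V/def2-TZVP by 0.7 kcal/mol; the class's median added gives a sum of 12.5 kcal/mol, 0.3 kcal/mol away: within the allowance. This step is not among the 143 steps counted.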